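Which bonds have to be made and broken in `Clc1cccc([C@H:9]([O:1][CH:7]=[CH2:8])[CH:3]=[CH2:6])c1>>Clc1cccc(/[CH:9]=[CH:3]\[CH2:6][CH2:8][CH:7]=[O:1])c1`, and what stands at the reacting atoms on each side?

As drawn, from left to right, this step is a Claisen-type [3,3]-sigmatropic rearrangement of an allyl vinyl or allyl aryl ether, sulfide or amine.

The bond to make is C8-C6 and the bond to break is O1-C9. On the left stands `[CH2:8]=[CH:7][O:1][C@H:9]([CH:3]=[CH2:6])c1cccc(Cl)c1`, an ether whose oxygen O1 carries two carbon groups. One is a vinyl group made of C7 and C8, with C8 as its methylene end. The other is C9, a carbon that bears one hydrogen, a benzene ring with chlorine meta to C9, and a second vinyl group made of C3 and C6, with C6 as its methylene end. C9 is a stereocentre as drawn. On the right stands `[O:1]=[CH:7][CH2:8][CH2:6]/[CH:3]=[CH:9]\c1cccc(Cl)c1`, an open-chain aldehyde in which O1 is the carbonyl oxygen on C7 and the chain runs from C7 through C8, C6 and C3 to C9, with the chlorinated ring on C9. C7-O1 rises to a double bond, and C8-C7 drops to a single bond. C9-C3 rises to a double bond, and C3-C6 drops to a single bond. That new alkene is drawn cis, with the ring on C9 and C6 on C3 on the same side, and C9 is a stereocentre no longer.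

The two levels differ in how the energy is computed, not in the structures: the geometries are those of B3LYP-D3(BJ)/def2-SVP; by reaction energy is meant the difference between the reactant and the product, each at its lowest located minimum; the comparison is of electronic energies in the gas phase. This step's reaction energy is -16.1 kcal/mol at M06-2X/def2-TZVP and -17.9 kcal/mol at ωB97M-V/def2-TZVP: the reaction energy shifts by -1.8 kcal/mol. Among the 2,197 steps counted for this class, the shift has its median at -2.6 kcal/mol; -3.4 kcal/mol to -1.4 kcal/mol holds eight of ten; this step, one of those counted, lies inside that span. As to a further step of the class, the reaction energy at ωB97M-V/def2-TZVP is estimated as the one at M06-2X/def2-TZVP less 2.6 kcal/mol, allowing 1.2 kcal/mol (how far that span reaches from its median); the margin tells how well the one level can stand in for the other in this class, not how accurate either is. Applied to this step, the rule turns -16.1 kcal/mol into -18.7 kcal/mol (less 2.6 kcal/mol); at ωB97M-V/def2-TZVP the calculation gives -17.9 kcal/mol, 0.8 kcal/mol away, inside the margin.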